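Across eleven alkynes that differ in one group, which quantity moves along with the barrier when each closes a ring with the same ketene?

Take one member as your model: `O=[C:3]=[C:2](F)F.CC[C:1]#[C:5]COC>>CC[C:1]1=[C:5](COC)[C:3](=O)[C:2]1(F)F`. The ketene `O=[C:3]=[C:2](F)F` meets the alkyne `CC[C:1]#[C:5]COC`, and the product `CC[C:1]1=[C:5](COC)[C:3](=O)[C:2]1(F)F` holds a four-membered ring. What has to happen? Two bonds form, C2-C1 and C3-C5, while C2-C3 drops to a single bond and C5-C1 drops to a double bond.

What differs from member to member? Every member carries an ethyl group on C1, and the group on C5 varies, so the change sits directly on a carbon that takes a new bond. Sort the members by the atom that joins this group to C5, and you get three sets. Oxygen stands there in the acetoxy and trifluoromethoxy members, silicon in the trimethylsilyl member, and carbon in the other eight. Within those eight, the cyclobutyl, isobutyl and tert-butyl groups hold only carbon and hydrogen. The methoxymethyl, 1,3-dioxolan-2-yl, cyanomethyl, difluoromethyl and (trimethylsilyl)methyl groups each carry oxygen, nitrogen, fluorine or silicon.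

How high are the barriers? First, the setting: the setting, unless another is named: electronic energy, ωB97M-V/def2-TZVP//B3LYP-D3(BJ)/def2-SVP, the gas phase, with a barrier measured from the complex of the two partners. Begin with a member of the carbon set beside the silicon one: the barrier in electronic energy above the complex of the two partners at ωB97M-V/def2-TZVP//B3LYP-D3(BJ)/def2-SVP in the gas phase for the methoxymethyl member, 6.7 kcal/mol, and that for the trimethylsilyl member, 6.2 kcal/mol, are about the same. Now two of the groups of carbon and hydrogen: the barrier in electronic energy above the complex of the two partners at ωB97M-V/def2-TZVP//B3LYP-D3(BJ)/def2-SVP in the gas phase for the cyclobutyl member, 5.6 kcal/mol, and that for the isobutyl member, 6.4 kcal/mol, are about the same. The third of them stands beside a silicon-bearing group: the barrier in electronic energy above the complex of the two partners at ωB97M-V/def2-TZVP//B3LYP-D3(BJ)/def2-SVP in the gas phase for the (trimethylsilyl)methyl member, 6.2 kcal/mol, and that for the tert-butyl member, 5.6 kcal/mol, are about the same. Next, set a carbon-bound group beside an oxygen-bound one: the barrier in electronic energy above the complex of the two partners at ωB97M-V/def2-TZVP//B3LYP-D3(BJ)/def2-SVP in the gas phase for the cyanomethyl member, 8.3 kcal/mol, and that for the acetoxy member, 8.7 kcal/mol, are about the same. For the dioxolane ring, the calculation gives a barrier for the 1,3-dioxolan-2-yl member of 8.5 kcal/mol in electronic energy above the complex of the two partners at ωB97M-V/def2-TZVP//B3LYP-D3(BJ)/def2-SVP in the gas phase. Two members remain: the highest barriers in electronic energy above the complex of the two partners at ωB97M-V/def2-TZVP//B3LYP-D3(BJ)/def2-SVP in the gas phase in the series are about the same: 10.3 kcal/mol for the trifluoromethoxy member and 9.9 kcal/mol for the difluoromethyl member. The spread is a range of 4.7 kcal/mol between the lowest and the highest value of the barrier in electronic energy above the complex of the two partners at ωB97M-V/def2-TZVP//B3LYP-D3(BJ)/def2-SVP in the gas phase in the series.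

Look at the reaction energies next: in rising order of the reaction energy in electronic energy between the minima at the two ends of the path at ωB97M-V/def2-TZVP//B3LYP-D3(BJ)/def2-SVP in the gas phase: the trifluoromethoxy member, -82.5 kcal/mol, and the acetoxy member, -81.6 kcal/mol, about the same; the cyanomethyl member, -72.6 kcal/mol, and the methoxymethyl member, -72.2 kcal/mol, and the (trimethylsilyl)methyl member, -72.1 kcal/mol, about the same; the cyclobutyl member, -70.9 kcal/mol, and the difluoromethyl member, -70.3 kcal/mol, and the 1,3-dioxolan-2-yl member, -69.9 kcal/mol, about the same; the tert-butyl member, -68.4 kcal/mol, and the isobutyl member, -67.9 kcal/mol, about the same; the trimethylsilyl member, -62.3 kcal/mol. Does the reaction energy go along with the barrier here?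

Among the eleven members, in twenty-six of the thirty-two pairs that differ in both, the lower barrier in electronic energy above the complex of the two partners at ωB97M-V/def2-TZVP//B3LYP-D3(BJ)/def2-SVP in the gas phase goes with the higher reaction energy between the minima at the two ends of the path, in the other six with the lower; in six further pairs the barrier differs though the reaction energy does not.

Now turn to the transition state. One convention comes in here: the charges are IAO charges and the bond orders are of Wiberg's kind, in the IAO basis, at B3LYP-D3(BJ)/def2-SVP. The transition state is early in all eleven members. Which new bond has come further? Take the trimethylsilyl member: C2-C1 stands at 8% of its change in bond order at the transition state of the trimethylsilyl member, and C3-C5 stands at 38% of its change in bond order.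

What distances do you find at that point? The optimised structures have C2-C1 at 2.75 Å and C3-C5 at 1.89 Å at the transition state of the trimethylsilyl member and C2-C1 at 2.74 Å and C3-C5 at 1.91 Å at the transition state of the cyclobutyl member. Beside them stand C2-C1 at 2.85 Å and C3-C5 at 2.03 Å at the transition state of the acetoxy member and C2-C1 at 2.73 Å and C3-C5 at 1.92 Å at the transition state of the (trimethylsilyl)methyl member. You can add C2-C1 at 2.84 Å and C3-C5 at 2.00 Å at the transition state of the trifluoromethoxy member and C2-C1 at 2.74 Å and C3-C5 at 1.97 Å at the transition state of the tert-butyl member.

Does the C2-C1 distance at the transition state go along with the barrier?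

Among the eleven members, in every pair that differs in both, the lower barrier in electronic energy above the complex of the two partners at ωB97M-V/def2-TZVP//B3LYP-D3(BJ)/def2-SVP in the gas phase goes with the shorter C2-C1 distance at the transition state; in eight further pairs the barrier differs though that distance does not.

And the C3-C5 distance at the transition state?

Among the eleven members, in twenty-three of the twenty-four pairs that differ in both, the lower barrier in electronic energy above the complex of the two partners at ωB97M-V/def2-TZVP//B3LYP-D3(BJ)/def2-SVP in the gas phase goes with the shorter C3-C5 distance at the transition state, in the other one with the longer; in fourteen further pairs the barrier differs though that distance does not.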